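Student: Which bonds change in this step, and how high is its barrier?

Tutor: Begin with the groups on the reacting atoms, and read them off the drawing: `C=[CH:4][N:2](C)[CH2:6][NH:1]O>>C[N:2]=[CH2:6].C=[CH:4][NH:1]O`. The bonds that change in this step: a carbon-nitrogen bond forms, two carbon-nitrogen bonds break and a carbon-nitrogen single bond becomes a double bond; the members of its class, steps that start from one molecule, drawn from a public data set and recomputed here, share this pattern. The class takes in which changing bonds share an atom and leaves out all else in a structure; in size the members go up to 10 non-hydrogen atoms. The single reactant, `C=[CH:4][N:2](C)[CH2:6][NH:1]O`, has N2 at its centre, a nitrogen with three carbon neighbours: a methyl group, the vinyl group through its inner carbon C4, and the methylene carbon C6. C4 has one hydrogen and a double bond to the unlabelled end of the vinyl group. C6 bears two hydrogens and links N2 to N1. N1 carries one hydrogen and a hydroxy group, and C6 is its only carbon neighbour. C4 and N1 are not bonded in the reactant, and N1-C4 forms in this step. N2-C4 breaks, so the vinyl group leaves N2 and ends up on N1. C6-N1 breaks, and C6-N2 rises to a double bond. At the saddle point, N1, C4, N2 and C6 form a ring of four atoms. One molecule gives two. In `[CH2:6]=[N:2]C`, the new double bond joins N2 and C6, with N2 bearing the methyl group and C6 its two hydrogens. In `C=[CH:4][NH:1]O`, N1 bears the vinyl group through its new bond to C4, beside its hydroxy group and its hydrogen. Both barriers count from the minimum at the reactant end of the path, at B3LYP-D3(BJ)/def2-SVP, with geometries and harmonic frequencies of that level, as an ideal gas at 298.15 K and 1 atm; in this class one molecule passes through the saddle point. Zero-point energy, thermal enthalpy and entropy all change on the way up; the first two changes, and minus the temperature times the third, make the electronic barrier a free energy of activation. A correction of -1.8 kcal/mol leads from this step's barrier of 74.3 kcal/mol in electronic energy to 72.5 kcal/mol in free energy. 156 of this class's steps give a median correction of -1.9 kcal/mol; their middle four fifths span -3.6 kcal/mol to -0.6 kcal/mol; the step told here lies inside that range. A margin of 1.7 kcal/mol around the electronic barrier less 1.9 kcal/mol took in at least four in five of these steps: keep it for a further step. Here: 72.4 kcal/mol with the median correction, 72.5 kcal/mol by the calculation: 0.1 kcal/mol apart, inside the margin.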